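How does a three-atom unit of carbon and two nitrogens close onto an alkene, and what does the closure cost? Let us draw both molecules: partner A is `COC(=O)[C:8](C#N)=[N+:2]=[N-:3]`, which bears N2, N3 and C8, and partner B is `[CH2:1]=[CH:9][N+](=O)[O-]`, which bears C1 and C9. C8 carries an ester group and a cyano group. C9 carries the nitro group, while C1 is a plain methylene end.

From the drawing we read what has to happen. C8-C9 forms and N3-C1 forms, and the product is a five-membered ring holding an azo unit. C8-N2 drops to a single bond, and C9-C1 drops to a single bond. Two carbons bearing three polar groups between them become neighbours in that ring.

What does the saddle point look like? The reacting atoms make a ring of five there, and the optimised structure shows C8-C9 at 2.26 Å and N3-C1 at 1.99 Å at the transition state. For scale, the ring that results has C8-C9 measuring 1.55 Å at the product end of the path and N3-C1 measuring 1.47 Å.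

How much bonding sits in those contacts? One word on definitions: the charges are IAO charges and the bond orders are of Wiberg's kind, in the IAO basis, at B3LYP-D3(BJ)/def2-SVP. In these terms, the bond order of C8-C9 at the transition state, 0.34, is smaller than that of N3-C1, 0.46. Measured against the product, on average the two forming bonds stand at 41% of their change in bond order at the transition state. As for its place between the two ends, the transition state is central, and along the path the bonds change in one stage.

Which molecule hands electrons to the other? We look at the frontier orbitals of the two, where the gap from the HOMO of partner A to the LUMO of partner B at B3LYP-D3(BJ)/def2-SVP, 4.7 eV, is smaller than the gap from the HOMO of partner B to the LUMO of partner A at B3LYP-D3(BJ)/def2-SVP, 5.3 eV. At the saddle point itself, partner A has given up 0.05 e of charge at the transition state.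

Now the energies, with the convention stated once: what follows is electronic energy with zero-point energy at ωB97X-D/def2-TZVP on geometries from B3LYP-D3(BJ)/def2-SVP in the gas phase wherever nothing else is named, with each barrier counted from the separated molecules. How high is the climb, and how does the answer depend on the method? We find that on the geometries optimised at B3LYP-D3(BJ)/def2-SVP, the saddle point's and those of the minima on both sides, the barrier in electronic energy with zero-point energy above the separated molecules in the gas phase comes to 15.8 kcal/mol at B3LYP-D3(BJ)/def2-SVP, 14.2 kcal/mol at B3LYP-D3(BJ)/6-31G(d), 18.9 kcal/mol at PBE0-D3(BJ)/def2-TZVP, 22.3 kcal/mol at ωB97X-D/6-311+G(d,p) and 25.1 kcal/mol at ωB97X-D/def2-TZVP. Where does the step end? The closure of the ring comes with a -15.4 kcal/mol reaction energy in electronic energy with zero-point energy between the separate, relaxed molecules of the two sides at ωB97X-D/def2-TZVP//B3LYP-D3(BJ)/def2-SVP in the gas phase.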